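`O=[C:2]1[CH:7]=[C:5](c2ncco2)[C@@H:8]1F`

Start at the reactant end of the path, where the ring is intact. The reactant is a four-membered ring made of carbon atoms alone. Going round it, C2 carries the carbonyl oxygen, C7 carries one hydrogen and is double-bonded to C5, C5 carries a five-membered ring with one nitrogen and one oxygen in it, and C8, which is bonded to C2, carries one hydrogen and one fluorine.

The step as drawn is `O=[C:2]1[CH:7]=[C:5](c2ncco2)[C@@H:8]1F>>O=[C:2]=[CH:7]/[C:5](c1ncco1)=[CH:8]\F`. The step drawn here, read from left to right, is an electrocyclic ring opening of a cyclobutenone to a vinylketene.

What has to change between the two sides? On the right stands an open chain: C2 is double-bonded to both the oxygen and C7, C7 is singly bonded to C5, and C5 is double-bonded to C8, which keeps its fluorine. C2-C8 breaks, and no new bond forms between any two atoms. C2-C7 rises to a double bond. C5-C8 rises to a double bond. C7-C5 drops to a single bond. The carbon-oxygen double bond and the five-membered ring are drawn alike on both sides. The drawings name the bonds involved and leave the course of the path open.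

Where do the atoms stand near the start of the stretch in which the bonds change, and how high is the energy there? The bond to watch is C2-C8, the one link of the ring that is lost. What follows is electronic energy at B3LYP-D3(BJ)/def2-SVP in the gas phase wherever nothing else is named, with each barrier counted from the minimum at the reactant end of the path. Likewise, the bond orders are of Wiberg's kind, in the IAO basis. In the calculation, at 1% of the stretch of the path in which the bonds change the electronic energy at B3LYP-D3(BJ)/def2-SVP in the gas phase is 12.1 kcal/mol above the minimum at the reactant end of the path, with C2-C8 at 1.67 Å (bond order 0.84).

In how many stages do these four bond changes run? Along the path the bonds change in one stage.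

Now take the breaking bond by itself. How far along the stretch does C2-C8 reach the midpoint of its change? C2-C8 is half changed at 49% of the stretch of the path in which the bonds change.

Where does the transition state lie? The transition state comes at 55% of that stretch. Judged by how far the bond changes have come, the transition state is central.

How high is that saddle point? The climb comes out as a barrier of 32.9 kcal/mol in electronic energy above the minimum at the reactant end of the path at B3LYP-D3(BJ)/def2-SVP in the gas phase. Beside it stands a barrier of 36.6 kcal/mol in electronic energy above the minimum at the reactant end of the path at ωB97M-V/def2-TZVP//B3LYP-D3(BJ)/def2-SVP in the gas phase.

What is there to look at in the molecule at the top? Once more the link between the carbonyl carbon and the carbon bearing the fluorine, C2-C8. At 55% of the stretch of the path in which the bonds change the electronic energy at B3LYP-D3(BJ)/def2-SVP in the gas phase is 32.9 kcal/mol above the minimum at the reactant end of the path, with C2-C8 at 2.12 Å (bond order 0.40). The point at 55% of that stretch is not the path's end: its energy stands 39.3 kcal/mol above the minimum at the product end of the path. The step has a reaction energy of -6.4 kcal/mol in electronic energy between the minima at the two ends of the path at B3LYP-D3(BJ)/def2-SVP in the gas phase.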